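In `N/[CH:5]=[N:1]\N[C:4](=O)[O:3]O>>N[CH:5]([N:1]1N[C:4]1=O)[O:3]O` the bonds to be made are C4-N1 and C5-O3, and the bond to be broken is C4-O3. A class here gathers steps in which the same bonds change; in this step a carbon-nitrogen bond forms, a carbon-oxygen bond forms, a carbon-oxygen bond breaks and a carbon-nitrogen double bond becomes a single bond; its fellow members are steps that start from one molecule, from a public data set, recomputed here. For the class it counts which bonds change and which of them share an atom, nothing else in the molecule; no member has more than 9 non-hydrogen atoms. The reactant is an open chain with no ring. C5 bears an amino group and one hydrogen and stands doubly bonded to N1. N1 is joined to a second nitrogen, which carries one hydrogen and links the chain to C4. C4 is a carbonyl carbon whose third bond goes to O3, and O3 carries a hydroxyl group: a hydroperoxy group on the carbonyl carbon. C4 and C5 are separated by the two nitrogens. In the step the hydroperoxy group passes from C4 to C5, C4 closes onto N1, and C5-N1 drops to a single bond. At the saddle point C4, N1, C5 and O3 form a ring of four atoms. The product holds a new three-membered ring of C4, N1 and the second nitrogen, with the carbonyl group on C4; outside the ring N1 now bears C5, a saturated carbon with an amino group, one hydrogen and the hydroperoxy group attached through O3. Both barriers are electronic energies in the gas phase, counted from the minimum at the reactant end of the path, on geometries from B3LYP-D3(BJ)/def2-SVP. From M06-2X/def2-TZVP to ωB97M-V/def2-TZVP this step's barrier goes from 71.7 kcal/mol to 69.1 kcal/mol: by -2.6 kcal/mol. The class's own record, 74 steps computed alike: a median move of -2.6 kcal/mol, eight of ten from -3.7 kcal/mol to -1.8 kcal/mol: this step lies inside that span. For a next step of this class computed alike, add the class's median to its barrier at M06-2X/def2-TZVP and allow 1.1 kcal/mol either way for the barrier at ωB97M-V/def2-TZVP: of the steps counted, eight of ten or more bear that out. On this step itself the barrier at M06-2X/def2-TZVP lies 2.6 kcal/mol from the one at ωB97M-V/def2-TZVP; the median added brings it to 69.1 kcal/mol, 0.0 kcal/mol away: within the allowance. This step belongs to the 74 steps counted.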